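Start with what is drawn: `CO[c:9]1o[cH:6][cH:8][cH:1]1.C1COC(C[CH:4]=[O:5])O1>>CO[C@@:9]12O[C@@H:6]([CH:8]=[CH:1]1)[O:5][C@@H:4]2CC1OCCO1`. Look at the left-hand molecule. C9 carries a methoxy group and sits next to the ring oxygen, and C6, on the other side of that oxygen, carries only a hydrogen. C1 and C8 lie between them on the carbon side of the ring. Now look at the right-hand molecule. C4 and O5 make up an aldehyde, and C4 carries a hydrogen and a methylene group that leads to a five-membered ring with two oxygens.

What must change? Two bonds form: C9-C4 forms, and C6-O5 forms. C4-O5 drops to a single bond, C9-C1 drops to a single bond, C8-C6 drops to a single bond, and C1-C8 rises to a double bond. The step drawn here, read from left to right, is a hetero-Diels-Alder reaction of a diene with a heterodienophile. At the transition state the reacting atoms form a ring of six atoms, and the shape is exo.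

How high is that saddle point, and which number do you quote for it? You need a convention: unless something else is named, barriers are counted from the separated molecules and given in electronic energy, in the gas phase, at ωB97M-V/def2-TZVP//B3LYP-D3(BJ)/def2-SVP. On that footing the calculation places the saddle point at a 27.2 kcal/mol barrier above the separated molecules, in electronic energy at ωB97M-V/def2-TZVP//B3LYP-D3(BJ)/def2-SVP in the gas phase.

What happens as you walk through the kinds of energy? The next rung is a 28.6 kcal/mol barrier above the separated molecules, in electronic energy with zero-point energy at ωB97M-V/def2-TZVP//B3LYP-D3(BJ)/def2-SVP in the gas phase. The enthalpy of activation is the enthalpy of the saddle point minus the enthalpy of the starting molecules. Here you read a 27.9 kcal/mol barrier above the separated molecules, in enthalpy at ωB97M-V/def2-TZVP//B3LYP-D3(BJ)/def2-SVP in the gas phase.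

And the free energy? The harmonic treatment gives a 41.8 kcal/mol barrier above the separated molecules, in free energy (harmonic, 1 atm) at ωB97M-V/def2-TZVP//B3LYP-D3(BJ)/def2-SVP in the gas phase. What about the low modes? Treat them after Grimme and you have a 42.7 kcal/mol barrier above the separated molecules, in free energy (low modes after Grimme, 1 atm) at ωB97M-V/def2-TZVP//B3LYP-D3(BJ)/def2-SVP in the gas phase.

Does the standard state count as well? Switch it and the harmonic treatment shows a 39.9 kcal/mol barrier above the separated molecules, in free energy (harmonic, 1 M) at ωB97M-V/def2-TZVP//B3LYP-D3(BJ)/def2-SVP in the gas phase. The Grimme treatment then shows a 40.8 kcal/mol barrier above the separated molecules, in free energy (low modes after Grimme, 1 M) at ωB97M-V/def2-TZVP//B3LYP-D3(BJ)/def2-SVP in the gas phase.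

Where does the step lead? The path has a reaction energy of 4.3 kcal/mol between the minima at the two ends of the path, in electronic energy at ωB97M-V/def2-TZVP//B3LYP-D3(BJ)/def2-SVP in the gas phase. The geometry level gives a reaction energy of 11.6 kcal/mol between the minima at the two ends of the path, in electronic energy at B3LYP-D3(BJ)/def2-SVP in the gas phase.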